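For `[CH:2]#[N+:8][CH2-:5].C[C:7](C1CC1)=[CH2:4]>>C[C@@:7]1(C2CC2)[CH:2]=[N:8][CH2:5][CH2:4]1`, the bonds to make are C2-C7 and C5-C4, and no bond breaks outright. The step drawn here, read from left to right, is a 1,3-dipolar cycloaddition of a nitrile ylide to an alkene.

Start with the ylide, a chain of three heavy atoms: C2, N8 and C5. C2 carries one hydrogen and a triple bond to N8. N8 bears the formal positive charge. C5 is a methylene carbon with the formal negative charge. N8-C5 is drawn as a single bond on both sides of the arrow.

The alkene has C7-C4 as its double bond. C4 is a bare methylene end with two hydrogens. C7 is the substituted end and holds a methyl group and a cyclopropyl group. The three-membered ring of the cyclopropyl group is drawn unchanged on both sides of the arrow.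

Now the pairing of the ends. C2, the ylide carbon with the hydrogen, bonds to the substituted alkene carbon C7, and the methylene end C5 bonds to the methylene end C4. C7-C4 drops to a single bond. The carbon-nitrogen triple bond of the ylide appears as a double bond in the product.

New in the product is a five-membered ring of C7, C2, N8, C5 and C4, with no formal charges left. C7 is now a quaternary stereocentre bearing the methyl group, the cyclopropyl group, C2 and C4, and the drawing gives one configuration. C2 still has its hydrogen, and C5 and C4 are neighbouring methylene groups.

Both barriers are electronic energies in the gas phase, counted from the separated molecules, on geometries from B3LYP-D3(BJ)/def2-SVP. At B3LYP/def2-SVP this step's barrier is 13.7 kcal/mol, at B3LYP-D3(BJ)/def2-SVP 6.9 kcal/mol: a move by -6.8 kcal/mol. Its class, 102 steps computed alike, has a median of -7.1 kcal/mol for that change, with eight of ten from -8.1 kcal/mol to -6.3 kcal/mol: this step lies inside that span. In eight of ten or more of these steps the class's median, added to the barrier at B3LYP/def2-SVP, gave the barrier at B3LYP-D3(BJ)/def2-SVP to within 1.0 kcal/mol: on a next step of the class computed alike allow for that much. This step's own sum, 6.6 kcal/mol, misses its barrier at B3LYP-D3(BJ)/def2-SVP by 0.3 kcal/mol: within the allowance.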